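Six reacting atoms form the ring at the saddle point of this step, and before anything is said of them they have to be found in the structures: `Cl/[CH:3]=[CH:9]/[CH:8]=[CH2:7].C[C:1](C=O)=[CH2:4]>>C[C@:1]1(C=O)[CH2:7][CH:8]=[CH:9][C@H:3](Cl)[CH2:4]1`. As drawn, from left to right, this step is a Diels-Alder reaction. Read off the drawing, the chain C7, C8, C9, C3 carries the chlorine on C3, and C1 carries the methyl and formyl groups beside its methylene partner C4. Two bonds form, C7-C1 and C3-C4. C8-C9 rises to a double bond, while C7-C8, C9-C3 and C1-C4 each drop to a single bond. The saddle point for this change is exo, with the formyl group s-cis to the reacting C1-C4 double bond, and it was optimised, along with the minima on both sides, at B3LYP-D3(BJ)/def2-SVP in gas phase. Every other level here is a single point on those geometries.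

What has to be known now? A barrier belongs to a level, so how far does this one shift when the level changes on the same structures? Which way does each shift go, and how high does the barrier stand at each level? Unless the sentence names something else, read every energy as electronic energy at B3LYP-D3(BJ)/def2-SVP in the gas phase and every barrier as measured from the separated molecules.

The shifts come before the barriers themselves. What does the dispersion term do to the barrier? At B3LYP-D3(BJ)/def2-SVP, in electronic energy, the D3(BJ) dispersion term lowers the barrier, counted from the separated molecules, by 10.5 kcal/mol. That is one term on one level, and a careful reader asks next for a different level on the same structures. From B3LYP-D3(BJ)/def2-SVP to M06-2X/6-31G(d)//B3LYP-D3(BJ)/def2-SVP the barrier, counted from the separated molecules, rises by 2.5 kcal/mol; both barriers are in electronic energy in the gas phase. Can the question rest on a single comparison? Two further levels remain to be asked. From B3LYP-D3(BJ)/def2-SVP to ωB97X-D/6-311+G(d,p)//B3LYP-D3(BJ)/def2-SVP the barrier, counted from the separated molecules, rises by 5.8 kcal/mol; both barriers are in electronic energy in the gas phase. The remaining one has its own answer. From B3LYP-D3(BJ)/def2-SVP to ωB97M-V/def2-TZVP//B3LYP-D3(BJ)/def2-SVP the barrier, counted from the separated molecules, rises by 6.9 kcal/mol; both barriers are in electronic energy in the gas phase.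

With the shifts in hand, how high is the barrier itself, taken in the same order? The optimisation's own energies come with a barrier of 13.8 kcal/mol at B3LYP-D3(BJ)/def2-SVP in the gas phase, in electronic energy, above the separated molecules. Beside it stands a barrier of 24.3 kcal/mol at B3LYP/def2-SVP//B3LYP-D3(BJ)/def2-SVP in the gas phase, in electronic energy, above the separated molecules. Then comes a barrier of 16.3 kcal/mol at M06-2X/6-31G(d)//B3LYP-D3(BJ)/def2-SVP in the gas phase, in electronic energy, above the separated molecules. The calculation next has a barrier of 19.6 kcal/mol at ωB97X-D/6-311+G(d,p)//B3LYP-D3(BJ)/def2-SVP in the gas phase, in electronic energy, above the separated molecules. Closing the series is a barrier of 20.7 kcal/mol at ωB97M-V/def2-TZVP//B3LYP-D3(BJ)/def2-SVP in the gas phase, in electronic energy, above the separated molecules.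

Now the reaction energies. A barrier leaves open where the step ends, so what separates the two sides, taken in the same order? The optimisation's own energies come with a reaction energy of -41.9 kcal/mol at B3LYP-D3(BJ)/def2-SVP in the gas phase, in electronic energy, between the separate, relaxed molecules of the two sides. Beside it stands a reaction energy of -32.4 kcal/mol at B3LYP/def2-SVP//B3LYP-D3(BJ)/def2-SVP in the gas phase, in electronic energy, between the separate, relaxed molecules of the two sides. Then comes a reaction energy of -48.6 kcal/mol at M06-2X/6-31G(d)//B3LYP-D3(BJ)/def2-SVP in the gas phase, in electronic energy, between the separate, relaxed molecules of the two sides. The calculation next has a reaction energy of -45.5 kcal/mol at ωB97X-D/6-311+G(d,p)//B3LYP-D3(BJ)/def2-SVP in the gas phase, in electronic energy, between the separate, relaxed molecules of the two sides. Closing the series is a reaction energy of -44.2 kcal/mol at ωB97M-V/def2-TZVP//B3LYP-D3(BJ)/def2-SVP in the gas phase, in electronic energy, between the separate, relaxed molecules of the two sides.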